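Notes to self, one step only: `C[C:2]1=[CH:11][CH2:5][C:3](c2ccncc2)=[CH:9][CH2:4]1>>C[c:2]1[cH:11][cH:5][c:3](-c2ccncc2)[cH:9][cH:4]1.[H][H]`.

The forecaster thought that the two hydrogens would leave together in one cyclic array of six electrons. It reasoned that nothing radical or zwitterionic would be needed.

The step drawn here, read from left to right, is a loss of dihydrogen from a cyclohexa-1,4-diene to an arene.

First, what the drawing gives. The six-membered ring runs C2, C11, C5, C3, C9, C4 and back to C2. C11-C2 and C9-C3 are drawn as the ring double bonds of the reactant. C4 and C5 are the two saturated ring carbons, and they stand across the ring from each other. H4 sits on C4 and H5 sits on C5. The methyl group stands on C2 and the pyridyl group on C3. C4-H4 and H5-C5 break, and H5-H4 forms.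

The forecaster reasoned that both groups sat on alkene carbons, away from the carbons losing hydrogen. It assumed that the pyridyl group would hardly alter the hydrogen-transfer geometry. It judged that the mild methyl donor would have a similarly small effect. The barrier should then lie close to that of the unsubstituted parent hydrocarbon. The forecaster argued that the energy cost would come from the two hydrogens approaching each other across the ring while the ring flattened, but it was mistaken about the flattening: such a ring is already nearly flat and must fold into a boat to bring them together.

For the geometry, the forecaster expected C4-H4 to be stretched substantially at the transition state. It reasoned that H5-H4 should already be short, not far above its final length, since hydrogens moving between heavy atoms would already stand close, a mistaken premise here, as these two leave carbon to bond to each other and not to another heavy atom. The forecaster judged the transition state to be central despite that short distance.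

Now the calculation. Energies are given in electronic energy at ωB97M-V/def2-TZVP//B3LYP-D3(BJ)/def2-SVP in the gas phase and a barrier is counted from the minimum at the reactant end of the path, unless something else is named. The overall energy change for the step comes to a reaction energy of 0.8 kcal/mol at ωB97M-V/def2-TZVP//B3LYP-D3(BJ)/def2-SVP in the gas phase, in electronic energy, between the minima at the two ends of the path. The step has to clear a 50.1 kcal/mol barrier at ωB97M-V/def2-TZVP//B3LYP-D3(BJ)/def2-SVP in the gas phase, in electronic energy, above the minimum at the reactant end of the path. The blind forecast of 42.0 kcal/mol for the barrier in electronic energy above the minimum at the reactant end of the path at ωB97M-V/def2-TZVP//B3LYP-D3(BJ)/def2-SVP in the gas phase came out 8.1 kcal/mol too low. On the shape of the route, the path has a single stage.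

Next, the bonds to hydrogen. The reactant geometry has C4-H4 at 1.11 Å at the reactant end of the path, and the saddle point has C4-H4 at 1.51 Å at the transition state. The forecast of 1.45 Å for C4-H4 came out 0.06 Å too short, which counts as a hit. Across the ring, the optimised structures have H5-C5 at 1.11 Å at the reactant end of the path, then H5-C5 at 1.50 Å at the transition state. H5-C5 at the transition state, 1.50 Å, and C4-H4, 1.51 Å, are about the same. The departing dihydrogen has H5-H4 at 0.76 Å at the product end of the path. Going back along the path, the computed geometry has H5-H4 at 1.03 Å at the transition state. The forecast of 1.03 Å for H5-H4 came out exactly right, which counts as a hit.

Distances alone leave the electrons out, so on to bonding. Charges are IAO charges and bond orders are Wiberg bond orders in the IAO basis, at B3LYP-D3(BJ)/def2-SVP. The new bond carries a bond order of 0.43 for H5-H4 at the transition state. The bond order of H5-C5 at the transition state, 0.46, and that of C4-H4, 0.45, are about the same. In the ring, the two bonds drawn double in the reactant stand at a bond order of 1.66 for C11-C2 at the transition state and a bond order of 1.62 for C9-C3. On the C5 side, the ring bonds have a bond order of 1.20 for C5-C11 and a bond order of 1.16 for C5-C3. On the C4 side, they have a bond order of 1.16 for C2-C4 and a bond order of 1.21 for C4-C9.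

The atoms involved, one at a time: H5 starts with a charge of 0.14 e on H5 at the reactant end of the path and reaches a charge of 0.03 e on H5 at the transition state. H4 starts with a charge of 0.13 e on H4 at the reactant end of the path and reaches a charge of 0.03 e on H4 at the transition state. The carbon C5 starts with a charge of -0.24 e on C5 at the reactant end of the path and reaches a charge of -0.15 e on C5 at the transition state. The carbon C4 starts with a charge of -0.25 e on C4 at the reactant end of the path and reaches a charge of -0.16 e on C4 at the transition state.

How far has each bond come? H5-H4 stands at 43% of its change in bond order. H5-C5 stands at 50% of its change in bond order. C4-H4 stands at 51% of its change in bond order. At the transition state, C4-H4 and H5-C5 are about equally far along, and along the path C4-H4 and H5-C5 change together. The three forming and breaking bonds have made 48% of their change in bond order on average at the transition state. As for the look of the saddle point, the blind forecast that the transition state would be central holds: this is a central transition state.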